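On seeing `C1(CC([C@@](C(=C1)C)(/C=C1\OC(C=C1C)=O)[OH:8])(C)C)=O.c1cc(N(C)C)cc[n+:3]1[C:2](=O)C.[O-:1]C(=O)C(C)C>>C1(C=C([C@@](C(C)(C1)C)([O:8][C:2](C)=O)/C=C1\OC(C=C1C)=O)C)=O.CC(C(=O)[OH:1])C.c1cc(N(C)C)cc[n:3]1`, the forecaster thought of a very good electrophile and an excellent leaving group. In kind, the step is an acyl transfer from an acyl pyridinium ion to an alcohol, with a carboxylate taking the proton. The forecaster saw the drawings, the bonds that change, the method and what was asked, but no number.

I read the drawing for myself. The acetyl dimethylaminopyridinium carries its acetyl group on the ring nitrogen N3. That bond is C2-N3. The substrate carries its hydroxyl group on a ring carbon. That group holds O8 and H8. The isobutyrate carries its negative charge on O1. I commit to the changes. O8-C2 forms. H8-O1 forms. C2-N3 breaks. O8-H8 breaks. In the products, O8 bears the acetyl group, O1 bears the former H8, and the dimethylaminopyridine is neutral.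

Back to the forecaster. The forecaster reasoned that the intrinsic barrier should be small. The forecaster argued that a tertiary oxygen like O8 would reach C2 with difficulty. The forecaster reasoned that the ion pair would also have to reorganise. The carboxylate should sit on the hydroxyl proton and leave the positive ring and the acyl carbon. The forecaster concluded that the barrier would be higher for this alcohol than for an unhindered one.

Then the transition state. The forecaster reasoned that O8 would be a strong nucleophile only once its proton had shifted substantially. The forecaster expected proton transfer and carbon-oxygen bond formation to be coupled. O8-H8 should be clearly stretched, with H8 near the midpoint and slightly closer to O8. The forecaster reasoned that the hard approach would keep O8 from closing in on C2, so that O8-C2 would be long.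

Now I turn to the calculation. The origin of energies and geometries is a neural network potential, OrbMol v2. The potential imitates ωB97M-V with def2-TZVPD. Each electronic energy carries a correction from a small network taught on similar steps at the potential's target DFT level. Gas-phase electronic energy is meant, measured from the minimum at the start of the path; at the reactant end the molecules form one complex.

What is the barrier? The calculation finds a 14.7 kcal/mol barrier. The blind guess of 15.0 kcal/mol for the barrier proved 0.3 kcal/mol too high. Only one starting arrangement and conformer of the partners was followed.

And the balance of the step? I write down a -5.5 kcal/mol reaction energy, between the two end minima, where the products remain together as one complex.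

Now the transition state, bond by bond. I take the hydroxyl bond and write down O8-H8 measuring 1.01 Å at the reactant end, then O8-H8 measuring 1.59 Å in the transition state. The forecast of 1.17 Å for O8-H8 came out 0.42 Å too short.

Next is the new bond to the proton. I note an H8-O1 separation of 1.02 Å at the transition state and H8-O1 measuring 0.97 Å at the end of the path.

The bond to the ring nitrogen comes next. I note C2-N3 of length 1.45 Å at the start of the path and C2-N3 measuring 1.56 Å in the transition structure.

I want one more measure of how far each bond has changed. Wiberg bond orders were computed with GFN2-xTB. On the proton I note an O8-H8 bond order of 0.11 at the saddle point and an H8-O1 bond order of 0.72. At the acetyl carbon I note a C2-N3 bond order of 0.77 and an O8-C2 bond order of 0.48.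

I finish with the bond that gives the ester. I write down O8-C2 measuring 1.35 Å at the path's product end. Beside it I set O8-C2 measuring 1.80 Å in the transition state. The guess of 1.70 Å for O8-C2 came out 0.10 Å too short. Zero-point energy is missing from the electronic energies, and a hydrogen moves in this step. At the end of this path the pyridine has left the carbon; a shallow tetrahedral adduct on the way is not ruled out at the reference level.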